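`[H]/N=[C:1]1\[NH:6][C:8]1(C)[CH3:2]`

Look at the bonds that have to change. C2-C8 breaks and C1-N6 breaks, while C2-C1 forms, and the drawn structures show that C8-N6 rises to a double bond. Here is the whole step with its labels: `[H]/N=[C:1]1\[NH:6][C:8]1(C)[CH3:2]>>[H]/N=[C:1](/[C:8](C)=[N:6]\[H])[CH3:2]`.

What do you see in the reactant `[H]/N=[C:1]1\[NH:6][C:8]1(C)[CH3:2]`? A ring of three atoms, made of C1, N6 and C8. C1 carries an imine nitrogen outside the ring. N6 carries a hydrogen. C8 carries two methyl groups, and one of them is C2. In the product `[H]/[N:6]=[C:8](C)\[C:1]([CH3:2])=N\[H]` there is no ring at all. The methyl carbon C2 is bonded to C1, and each of C1 and C8 holds one methyl group and one imine nitrogen.

So a methyl group changes its partner from one ring carbon to the neighbouring one, and the ring opens at its carbon-nitrogen side. Which atoms are involved at the saddle point? C2, C8, C1 and N6, and the reacting atoms form a ring of four there. That leaves you with plain questions. How long are the three bonds at the saddle point? Which of them has come furthest? And how high is the barrier for a methyl shift of this kind?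

The saddle point and the energies are the RGD1 data set's: electronic energies at B3LYP-D3/TZVP in the gas phase, each side as the set optimised it. The set assigned the saddle point to this reaction with a trained classifier and reports no path followed from it at a DFT level. Bond orders (Wiberg, IAO basis) and IAO charges are ours, at B3LYP-D3(BJ)/def2-SVP on the set's geometries. The set lists the step the other way round, so the barrier at the set's level is counted from the set's energies of the saddle point and of the side told here as the reactant.

Take the geometry to begin with. The optimised saddle point has lengths of 1.84 Å for C2-C8 and 2.42 Å for C1-N6 and 2.15 Å for C2-C1 at the transition state. How strongly is the methyl carbon held on either side? The bond orders show a C2-C8 bond order of 0.53 and a C2-C1 bond order of 0.30. And the ring bond to nitrogen? Here the bond order of C2-C8 at the transition state, 0.53, is larger than that of C1-N6, 0.24.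

Now compare each bond with its own change between the two sides. For the ring opening, C1-N6 has made 83% of its change in bond order at the transition state. For the methyl group, C2-C8 has made 48% of its change in bond order, and C2-C1 has made 29% of its change in bond order. Set side by side, at the transition state, C1-N6 is further along than C2-C8, and C2-C8 is further along than C2-C1 at the transition state. What of C8-N6, which is single in the reactant and double in the product? The calculation finds a C8-N6 bond order of 1.42 at the transition state.

Which side does the saddle point look like? On that, the three forming and breaking bonds have made 53% of their change in bond order on average, and the transition state is central.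

Now the energies. How high is the climb? It comes out as a 61.5 kcal/mol barrier above the reactant. How do the two sides compare? The step has a reaction energy that comes to -23.4 kcal/mol. And the way back? Closing the ring again meets an 84.9 kcal/mol reverse barrier above the product.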